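At the reactant end of the path, before any bond has started to change, the molecule is still a closed ring. The step as drawn is `C[C@@:9]1(c2ccccn2)[CH:6]=[CH:2][O:3]1>>C/[C:9](c1ccccn1)=[CH:6]/[CH:2]=[O:3]`. As drawn, from left to right, this step is a four-electron ring opening of a 2H-oxete.

The reactant holds a four-membered ring of three carbons and one oxygen, and that ring contains one carbon-carbon double bond. Going round it, C9 is bonded to C6, C6 to C2 by the double bond, C2 to O3, and O3 back to C9. C9 is the saturated ring carbon. It has four different neighbours: O3, C6, a methyl group and a pyridine ring, and the drawing gives it a defined configuration. The pyridine ring is joined to C9 through the carbon next to the ring nitrogen, so that nitrogen stands two bonds away from C9. C6 and C2 each carry one hydrogen and no other group. O3 has its two ring bonds and nothing else.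

The product is an open chain, an unsaturated aldehyde and an isomer of the reactant. C2 is now the aldehyde carbon and still carries its hydrogen, O3 is the aldehyde oxygen, and C6 links C2 to C9. The methyl group and the pyridine ring stay on C9, which is now a doubly bonded carbon and no longer a stereocentre.

Reading the two structures against each other gives the account of the step. O3-C9 breaks, and this opens the ring. No bond forms between atoms that were unbonded in the reactant. O3-C2 rises to a double bond, which makes the aldehyde group. C6-C9 rises to a double bond. C2-C6 drops to a single bond. Every bond of the ring therefore changes, and the double bond of the reactant moves its place along the chain. C9 is the one reacting atom that bears groups other than hydrogen, and both of these groups stand directly on the breaking bond's carbon end. In the product, the pyridine ring, C6-C9 and O3-C2 stand in one unbroken line of alternating single and double bonds.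

Counted from the minimum at the reactant end of the path, the energies are electronic, at B3LYP-D3(BJ)/def2-SVP in the gas phase; how far a bond has come is measured by the share made of its change in Wiberg bond order from end to end of the path. 21.9 kcal/mol up to the saddle point, -25.9 kcal/mol from end to end of the path. The saddle point has O3-C9 at 2.08 Å (bond order 0.41). The 209 steps of its class, computed alike, have a median of 48% for how far the breaking bond has come at the saddle point, and eight of ten lie between 45% and 57%; here it is 59%: this step lies over the upper end of that span. Halved at the median of their reaction energies, -27.6 kcal/mol, these steps show a median of 48% at the saddle points of the more downhill half and of 50% in the other half: 2 points apart, the more downhill half the less far along, but step by step the tie is weak (a correlation of +0.23 between reaction energy and progress; under +0.50): in this class the two halves do not part clearly; this step is of the less downhill half. Its class beside two others computed alike, in the order of their median reaction energies; each gives that median and the median of how far the bonds have come at the saddle points: a 1,3-dipolar cycloaddition of a nitrile imine to an alkyne, 149 steps: -107.9 kcal/mol, 15%; this step's class, 209 steps: -27.6 kcal/mol, 48%; a loss of dihydrogen from a five-membered ring (a 1,4-elimination across the ring), 128 steps: +10.1 kcal/mol, 47%. A next step of this step's class has 9 points to allow for around the class's median: eight of ten or more of its steps keep within that.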